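`C/[N:3]=[N+:9](\C)[N-:8]C.[CH:6]#[CH:7]`

Two bonds have to be made, N3-C6 and N8-C7, and no bond has to be broken outright. The reaction is `C/[N:3]=[N+:9](\C)[N-:8]C.[CH:6]#[CH:7]>>C[N:3]1[N:9](C)[N:8](C)[CH:7]=[CH:6]1`. Its nitrogen partner, `C/[N:3]=[N+:9](\C)[N-:8]C`, is an open chain of three nitrogen atoms with N9 in the centre. N3 is joined to N9 by a double bond, and N8 is joined to N9 by a single bond. Each of the three nitrogen atoms carries one methyl group. As drawn, N9 bears a formal positive charge and N8 a formal negative charge, while the molecule as a whole is neutral. The other partner, `[CH:6]#[CH:7]`, is acetylene: C6 and C7 are joined by a triple bond, and each carbon carries one hydrogen.

N3 and N8 stand at the two ends of the chain, and C6 and C7 are the two ends of the alkyne, so joining end to end closes a ring. The product `C[N:3]1[CH:6]=[CH:7][N:8](C)[N:9]1C` is a ring of five atoms, running N3, N9, N8, C7, C6. In that drawn ring, N3-N9 drops to a single bond and C6-C7 drops to a double bond. Each ring nitrogen then has three single bonds and a methyl group among its neighbours, and the formal charges are gone.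

Three questions stay open. Where on the path does the transition state lie? How high is it? Do the two new bonds change together or one after the other?

Answering them takes energies and a measure of bond change. For the energies, barriers are counted from the complex of the two partners; unless something else is named they are given in electronic energy, in the gas phase, at B3LYP-D3(BJ)/def2-SVP. For the bonds, charges are IAO charges and bond orders are Wiberg bond orders in the IAO basis. The distances to watch are those across the two gaps that must close, and at 3% of the stretch of the path in which the bonds change the electronic energy at B3LYP-D3(BJ)/def2-SVP in the gas phase is 9.2 kcal/mol above the complex of the two partners, with N3-C6 at 2.52 Å (bond order 0.07), N8-C7 at 2.60 Å (0.06).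

The next place to look is the top of the climb. In the calculation, the transition state comes at 41% of the stretch of the path in which the bonds change. Judged by how far the bond changes have come, the transition state is early. The climb to this saddle point comes out as a 19.3 kcal/mol barrier in electronic energy above the complex of the two partners at B3LYP-D3(BJ)/def2-SVP in the gas phase. Beside it stands a 22.4 kcal/mol barrier in electronic energy above the complex of the two partners at ωB97M-V/def2-TZVP//B3LYP-D3(BJ)/def2-SVP in the gas phase. What is the state of the two new bonds at this saddle point? At the transition state, N3-C6 and N8-C7 are about equally far along.

Beyond the saddle point the same two distances come up again, and at 50% of the stretch of the path in which the bonds change the electronic energy at B3LYP-D3(BJ)/def2-SVP in the gas phase is 18.0 kcal/mol above the complex of the two partners, with N3-C6 at 2.00 Å (bond order 0.50), N8-C7 at 2.10 Å (0.45).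

That leaves the question of how the two new bonds run against each other along the whole path. Taking each new bond in turn, N3-C6 reaches half of its change at 54% of the stretch of the path in which the bonds change, and N8-C7 reaches half of its change at 54% of that stretch. For the path as a whole, along the path the bonds change in one stage.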